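The question is how high the barrier of the step `O=S1(=O)C[CH:4]=[C:9]([O:3][CH2:2][CH:5]=[CH2:6])c2c1c(O)c(cc2)NC(Nc1c(C)c(F)ccc1)=O>>N(c1cccc(c1C)F)C(=O)Nc1c(c2S(C[C@H:4]([C:9](c2cc1)=[O:3])[CH2:6][CH:5]=[CH2:2])(=O)=O)O` stands, and how long C6-C4 and C2-O3 are at its transition state.

On seeing the structures, the forecaster thought of a concerted shift of the allyl group from oxygen to carbon. The change drawn is a Claisen shift of an allyl enol ether. In the reactant O3 joins C9 to the allyl carbon C2, C5 and C6 share the terminal double bond, and C9 and C4 share the ring double bond. In the product C6-C4 forms and C2-O3 breaks. C9-C4 falls to a single bond and O3-C9 becomes a double bond, so C9 is a ketone carbon. C6-C5 turns into a single bond and C5-C2 turns into a double bond.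

The forecaster reasoned from the unsubstituted parent reaction toward the barrier. The aryl ring on C9 was thought to stabilise the developing carbonyl, which should lower the barrier slightly. The forecaster judged that the ring should burden the approach of the allyl arm but hold the enol ether in a suitably reactive geometry. The sulfonyl group should withdraw electrons from the enol carbon and offset part of the gain. The forecaster expected the formation of the aryl ketone to favour an early, low transition state.

For the lengths, the forecaster assumed a loose, somewhat dissociative transition state with bond breaking ahead of bond making. The forecaster expected a clear stretch of C2-O3. It reasoned that C6-C4 should stay long because a substituted C4 in the ring would be hindered and the aryl group would favour greater cleavage.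

Both geometries and energies come from a neural network potential named OrbMol v2. For the numbers that follow, energies are gas-phase electronic energy, measured from the minimum on the reactant side, if nothing else is said. The calculation arrives at a barrier that comes to 26.7 kcal/mol; the blind guess of 27.0 kcal/mol for the barrier was 0.3 kcal/mol too high. For the step as a whole it has a reaction energy that comes to -18.2 kcal/mol between the path's two minima. The barrier belongs to one starting conformer.

Now the bonds at the transition state. The bond orders are Wiberg values, taken from GFN2-xTB. The two bonds drawn as forming and breaking show a C6-C4 bond order of 0.34 at the saddle and a C2-O3 bond order of 0.44. Around C9 the saddle point has a C9-C4 bond order of 1.41 and an O3-C9 bond order of 1.36. Around C5 it has a C5-C2 bond order of 1.38 and a C6-C5 bond order of 1.53.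

The lengths come next, beginning with the carbon-oxygen bond. The reactant shows C2-O3 measuring 1.45 Å at the path's reactant end. The saddle point shows C2-O3 of length 1.90 Å at the saddle point; the forecast of 2.02 Å for C2-O3 ended up 0.12 Å too long.

Then the carbon-carbon bond. In the product the new bond stands as C6-C4 at 1.54 Å at the path's product end. The calculated saddle point has a C6-C4 separation of 2.22 Å in the transition structure; the guess of 2.35 Å for C6-C4 turned out 0.13 Å too long. The potential approximates ωB97M-V/def2-TZVPD. To agree with DFT on steps of this kind, the energy of the saddle point was lowered by three tenths of a kcal/mol.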